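How high is the barrier for this step? We take the drawing to the board and read it before we talk about energies.

`[Rh+2:5]<-1<-2<-3<-4(<-[n:4]5nc(c(nc5-c5[cH:3]cccn5)NCC5CC5)-c5ccccc5)(<-[cH]5[cH-]1[cH]2[cH]3[cH]54)[O:1]C(C(C)(C)C)=[O:6]>>[Rh+2:5]<-1<-2<-3<-4<-5(<-[cH]6[cH]1[cH-]2[cH]4[cH]36)([c:3]1c(-c2[n:4]5nc(-c3ccccc3)c(n2)NCC2CC2)nccc1)<-[O:1]=C(C(C)(C)C)[OH:6]`

At the start Rh5 bears cyclopentadienyl and pivalate. Structures and energies rest on OrbMol v2, a neural network potential. On the board, O1 and O6 sit on one carbon that also carries a tert-butyl group, and the drawing gives O6 no bond to the metal. N4 of a triazine ring also lends electrons to Rh5. The carbon beside N4 carries a pyridine ring, and C3 on that pyridine holds H3. Phenyl and cyclopropylmethylamino groups sit on the triazine at its far end. What happens here is a carbon-hydrogen cleavage at rhodium in which a bound carboxylate takes the hydrogen. As drawn, Rh5-C3 and H3-O6 form, and C3-H3 breaks. In the end drawing, Rh5, N4, the two carbons joining the rings and C3 form a five-membered ring, and O1 holds the metal as the carbonyl oxygen of pivalic acid.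

Is C3 already in contact with the metal when we start? At the start C3 touches Rh5, though the drawing shows no bond. What charge do we carry on the board? The system bears a single positive charge overall, with no counterion.

How does the carbon travel to the metal? Rh5-C3 moves from 2.54 Å through 2.21 Å in the transition structure to 2.03 Å. And how does the hydrogen change partners? C3-H3 is 1.09 Å in the first minimum and 1.27 Å in the transition state. H3-O6 is 1.41 Å at the transition state and 0.98 Å in the second minimum. What line does it follow between C3 and O6? The angle C3-H3-O6 measures 163° at the transition state. Does O1 keep its hold on Rh5 along the way? At the transition state Rh5-O1 stands at 2.06 Å; it is 2.02 Å in the first minimum and 2.14 Å in the second minimum. What angles frame the new carbon at the metal? At the transition state the angle O1-Rh5-C3 comes to 102°. The angle N4-Rh5-C3 passes from 77° at the transition state to 78° in the second minimum.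

Now we turn to the energies. OrbMol v2 imitates ωB97M-V/def2-TZVPD; a small network trained at this level on similar steps corrected the electronic energies. The barrier starts from the form with a free carboxylate arm, not from the chelate. The zero is the starting minimum, in gas-phase electronic energy. On the board we write a 4.0 kcal/mol barrier. The path began from a single starting conformer. The end lies 17.2 kcal/mol below the start, and we note 21.2 kcal/mol for the reverse step. Zero-point energy is missing from the electronic energies, and a hydrogen moves in this step. Only this step of the cycle was computed.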